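At the reactant end of the path stand two partners, the sulfine `C[C:3](C)=[S+:7][O-:2]` and the alkyne `COC(OC)[C:1]#[CH:6]`. In the sulfine, C3 carries two methyl groups and is doubly bonded to S7; S7 carries the formal positive charge and is singly bonded to O2, which carries the formal negative charge. In the alkyne, C1 and C6 share the triple bond; C6 is the terminal carbon and bears one hydrogen, while C1 bears a carbon with two methoxy groups and one hydrogen. Read across the arrow, the step is `C[C:3](C)=[S+:7][O-:2].COC(OC)[C:1]#[CH:6]>>COC(OC)[C:1]1=[CH:6][O:2][S:7][C:3]1(C)C`. As drawn, from left to right, this step is a 1,3-dipolar cycloaddition of a sulfine (a thiocarbonyl oxide) to an alkyne. Two bonds form, C3-C1 and O2-C6. Across the same arrow, C3-S7 drops to a single bond and C1-C6 drops to a double bond. The atoms C1, C6, O2, S7 and C3 are joined in a five-membered ring on the right-hand side, and the formal charges on S7 and O2 are gone. C3 keeps its two methyl groups in that ring, and C1 keeps the carbon with the two methoxy groups. C6 keeps its hydrogen.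

Following this change along the path needs two conventions. Unless something else is named, an energy here is an electronic energy at B3LYP-D3(BJ)/def2-SVP in the gas phase, and a barrier is counted from the complex of the two partners. Bond orders are Wiberg bond orders in the IAO basis and charges are IAO charges. The pairs to watch are C3 with C1 and O2 with C6, and in the calculation at 2% of the stretch of the path in which the bonds change the electronic energy at B3LYP-D3(BJ)/def2-SVP in the gas phase is 12.2 kcal/mol above the complex of the two partners, with C3-C1 at 2.72 Å (bond order 0.05), O2-C6 at 2.43 Å (0.08).

Where on the path does the transition state, with C1, C6, O2, S7 and C3 in its ring, lie? The transition state comes at 39% of the stretch of the path in which the bonds change. How high is the saddle point that C3, C1, O2 and C6 pass through? The climb that brings these four atoms there comes out as a barrier in electronic energy above the complex of the two partners at B3LYP-D3(BJ)/def2-SVP in the gas phase that comes to 21.5 kcal/mol, and beside it stands a barrier in electronic energy above the complex of the two partners at ωB97M-V/def2-TZVP//B3LYP-D3(BJ)/def2-SVP in the gas phase that comes to 29.0 kcal/mol. How far have the changes at C3-C1 and O2-C6 come there? Judged by how far the bond changes have come at the transition state, 31% on average (under 40% early, over 60% late), the transition state is early; the per cent of the stretch says where it lies on the way, which is another measure.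

Then the eye returns to C3-C1 and O2-C6: at 75% of the stretch of the path in which the bonds change the electronic energy at B3LYP-D3(BJ)/def2-SVP in the gas phase is 6.9 kcal/mol below the complex of the two partners, with C3-C1 at 1.93 Å (bond order 0.78), O2-C6 at 1.59 Å (0.89). Still, the point at 75% of that stretch is not the path's end: its energy stands 45.1 kcal/mol above the minimum at the product end of the path. The whole step carries a reaction energy of -52.0 kcal/mol in electronic energy between the minima at the two ends of the path at B3LYP-D3(BJ)/def2-SVP in the gas phase. Oxidised sulfur needs a larger basis than def2-SVP. This step's reaction energy is better taken from ωB97M-V/def2-TZVP, which on the same geometries gives -42.7 kcal/mol.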